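In `COC(=O)OC/[C:3]([CH2:9]OC(=O)OC)=[O+:2]/[O-:7]>>COC(=O)OC/[C:3](=[CH:9]/OC(=O)OC)[O:2][OH:7]`, the left side is a carbonyl oxide: C3 is doubly bonded to O2, which carries the formal positive charge, and O2 is bonded to the terminal O7, which carries the formal negative charge. C3 also bears two carbons, each of them a methylene that holds a methyl carbonate group through oxygen. One of these carbons is C9, and H9 is one of its two hydrogens. The step drawn here, read from left to right, is a 1,4-shift of a hydrogen from the syn alkyl group of a carbonyl oxide to its end oxygen.

The atoms C9, C3, O2 and O7 make a chain, and H9 passes from one end of that chain to the other. On the right, the former H9 is bonded to O7, so H9-O7 forms and H9-C9 breaks in the same step. The right side also shows C9-C3 risen to a double bond and C3-O2 dropped to a single bond, while the second methylene and its methyl carbonate group stay as they were. How high is the barrier to this shift, and how far does that number differ from one level of theory to another? How far apart do the two sides of the reaction lie?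

The saddle point and the minima on both sides were optimised at B3LYP-D3(BJ)/def2-SVP, and each other level here is a single point on those geometries. Unless something else is named, an energy here is an electronic energy at B3LYP-D3(BJ)/def2-SVP in the gas phase, and a barrier is counted from the reactant at its lowest located minimum. The hydrogen shift has a barrier of 25.7 kcal/mol in electronic energy above the reactant at its lowest located minimum at B3LYP-D3(BJ)/def2-SVP in the gas phase. A single point on the same structures yields a barrier of 25.5 kcal/mol in electronic energy above the reactant at its lowest located minimum at M06-2X/def2-TZVP//B3LYP-D3(BJ)/def2-SVP in the gas phase. The third level of theory gives a barrier of 23.6 kcal/mol in electronic energy above the reactant at its lowest located minimum at PBE0-D3(BJ)/def2-SVP//B3LYP-D3(BJ)/def2-SVP in the gas phase.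

Now the two sides of the reaction. The carbonyl oxide and its product have a reaction energy in electronic energy between the separate, relaxed molecules of the two sides at B3LYP-D3(BJ)/def2-SVP in the gas phase that comes to -18.1 kcal/mol. The first single-point level yields a reaction energy in electronic energy between the separate, relaxed molecules of the two sides at M06-2X/def2-TZVP//B3LYP-D3(BJ)/def2-SVP in the gas phase that comes to -22.4 kcal/mol. The second gives a reaction energy in electronic energy between the separate, relaxed molecules of the two sides at PBE0-D3(BJ)/def2-SVP//B3LYP-D3(BJ)/def2-SVP in the gas phase that comes to -18.8 kcal/mol.

What separates each single-point barrier from the barrier at the level of the geometries? For the first of the two, in electronic energy in the gas phase, the change from B3LYP-D3(BJ)/def2-SVP to M06-2X/def2-TZVP//B3LYP-D3(BJ)/def2-SVP moves the barrier, counted from the reactant at its lowest located minimum, by 0.2 kcal/mol, which counts as about the same. For the second, in electronic energy in the gas phase, the change from B3LYP-D3(BJ)/def2-SVP to PBE0-D3(BJ)/def2-SVP//B3LYP-D3(BJ)/def2-SVP lowers the barrier, counted from the reactant at its lowest located minimum, by 2.1 kcal/mol.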